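Let us take this case the way the forecaster had to take it. What did it have in front of it? Two drawn molecules, the product, the list of bonds that change, and the level of theory and the medium. What did it lack? Every number of the calculation. Here is the whole step as drawn: `C[N:1]=[N+:4]=[N-:6].COC(=O)[C:3]#[C:9]C(F)(F)F>>COC(=O)[c:3]1[n:6][n:4][n:1](C)[c:9]1C(F)(F)F`. To fix the names, partner A is `C[N:1]=[N+:4]=[N-:6]`, which bears N1, N4 and N6, and partner B is `COC(=O)[C:3]#[C:9]C(F)(F)F`, which bears C3 and C9. Read the labels with me. N1 carries a methyl group and N6 is the free end of the chain of three nitrogen atoms. C3 carries the ester group and C9 carries the trifluoromethyl group. N1-C9 forms and N6-C3 forms, and the product `COC(=O)c1nnn(C)c1C(F)(F)F` holds a ring of five atoms.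

How did the forecaster get to a barrier? The forecaster reasoned that the ester group and the trifluoromethyl group pull down the empty orbital of the alkyne, so that the climb should be easier than for a plain alkyne. It reasoned that bringing two molecules into one still costs free energy. It expected a further cost from the methyl group and the trifluoromethyl group coming to sit side by side.

And the two new bonds? The forecaster mistook N6 for the more nucleophilic end, which in an azide is the substituted nitrogen N1, and thought that C3 is the carbon best able to take up electron density, though that is probably C9, the carbon β to the ester group. On the forecaster's premises, N6-C3 should be the shorter of the two at the saddle point. N1-C9 was expected to be the longer one. As for the place of the saddle point along the way, the forecaster judged that it would be central.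

Now you can turn to the optimised saddle point, where the reacting atoms form a ring of five atoms. Begin with the bond next to the methyl group: the structure has an N1-C9 distance of 2.07 Å at the transition state. On this length, the forecast of 2.38 Å for N1-C9 is 0.31 Å longer than the calculated value. What about the bond at the ester side? There you find an N6-C3 distance of 2.29 Å. The forecast of 2.18 Å for N6-C3 is 0.11 Å shorter than the calculated value and counts as a hit. But the forecast that N6-C3 would be the shorter bond does not hold: N1-C9 is the shorter.

Lengths are one way of looking at a bond and bond orders are another. A word on definitions: bond orders are Wiberg bond orders in the IAO basis and charges are IAO charges, at B3LYP-D3(BJ)/def2-SVP. On that scale N1-C9 has covered 25% of the way to its product bond order at the transition state, and N6-C3 has covered 18% of the way to its product bond order. For the pair, the two forming bonds have made 21% of their change in bond order on average. Where along the way does that put the saddle point? The blind forecast that the transition state would be central does not hold: this is an early transition state.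

How high is the climb? You need a convention for that question: energies are given in free energy (low modes after Grimme, 1 atm) at ωB97M-V/def2-TZVP//B3LYP-D3(BJ)/def2-SVP in the gas phase, unless something else is named, and a barrier is counted from the complex of the two partners. Look at the electronic part, split between the two molecules: the 15.1 kcal/mol of electronic energy to distort partner A, the 8.9 kcal/mol of electronic energy to distort partner B and the electronic interaction energy of -17.3 kcal/mol between them add up to the barrier of 6.7 kcal/mol in electronic energy above the separated molecules at B3LYP-D3(BJ)/def2-SVP in the gas phase. In free energy, the calculation arrives at a barrier of 18.5 kcal/mol in free energy (low modes after Grimme, 1 atm) above the complex of the two partners at ωB97M-V/def2-TZVP//B3LYP-D3(BJ)/def2-SVP in the gas phase. Regarding this height, the blind forecast of 23.0 kcal/mol for the barrier in free energy (low modes after Grimme, 1 atm) above the complex of the two partners at ωB97M-V/def2-TZVP//B3LYP-D3(BJ)/def2-SVP in the gas phase lies 4.5 kcal/mol over the calculated value.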